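I start with what is drawn: `c12c([n:3]cnc1NC(Nc1ccc(cc1)OC)=O)n(CC)c(s2)=S.[CH3:8][Br:2]>>c12sc(n(CC)c1[n+:3]([CH3:8])cnc2NC(=O)Nc1ccc(cc1)OC)=S.[Br-:2]`. The substrate has a six-membered ring fused to a five-membered ring. The five-membered ring carries an ethyl group on its nitrogen and a sulfur doubly bonded to carbon. A urea chain on the six-membered ring ends in a para-methoxyphenyl group. N3 has two ring neighbours: a carbon bearing one hydrogen, and a fusion carbon bonded to the ethyl-bearing nitrogen. N3 carries no substituent on the left side. C8 carries three hydrogens and Br2. On the right side N3 bears C8 and a formal plus charge, and Br2 stands apart with a formal minus charge. N3-C8 forms and C8-Br2 breaks. In kind, the step is a displacement of halide from an alkyl halide by the ring nitrogen of a pyridine-type heteroarene.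

How high is the saddle point? Does it stay one number when I change the kind of energy? And when I change the zero? I fix my terms: barriers count from the separate molecules, as gas-phase electronic energy, where nothing else is named. The source of coordinates and energies is OrbMol v2, which is a neural network potential. I commit to the first figure: the step has a barrier of 37.4 kcal/mol above the separate molecules, in electronic energy. The barrier comes from a single initial conformer.

Now the kind of energy. In the treatment of low modes after Grimme, each vibration's entropy lies between that of a harmonic oscillator and that of a free rotor, closer to the rotor the softer the vibration, while zero-point energy and enthalpy stay harmonic. The barrier measured from the separate molecules grows by 13.0 kcal/mol as free energy (low modes treated after Grimme, at 298 K and 1 atm) is used instead of electronic energy. The same saddle point then carries a barrier of 50.4 kcal/mol above the separate molecules, in free energy.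

Now the zero. Two molecules give me two: apart, or joined as a pair. From the partners' complex the electronic barrier is 3.7 kcal/mol higher than from the isolated molecules. Back in electronic energy, this step has a barrier of 41.1 kcal/mol above the partners' complex, in electronic energy. I keep that zero and change the kind: this step shows a barrier of 43.3 kcal/mol above the partners' complex, in free energy. The potential mimics ωB97M-V/def2-TZVPD.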